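In `COC(OC)/C(C)=[C:8]1\[CH2:1][C:9](=O)[O:7]1>>COC(OC)C(C)=[C:8]=[O:7].O=[C:9]=[CH2:1]`, the bonds that have to be broken are C1-C8 and C9-O7, and no new connection between atoms has to be made. The step drawn here, read from left to right, is a [2+2] cycloreversion of a 4-alkylidene beta-lactone to two ketenes.

The reactant is a single neutral molecule built around a four-membered ring of C8, C1, C9 and O7. C1 is a methylene carbon with two hydrogens, and it links C8 to C9. C9 is the carbonyl carbon of the lactone: it bears an exocyclic carbonyl oxygen and is bonded to the ring oxygen O7. O7 links C9 to C8, so the ring contains one ester linkage. C8 is the alkylidene carbon of the ring: it is bonded to O7 and C1 and has a double bond to a carbon outside the ring. That outer alkene carbon carries a methyl group and a dimethoxymethyl group, whose central carbon bears one hydrogen and two methoxy groups. The double bond at C8 is the one carbon-carbon double bond in the reactant, and the carbonyl group at C9 is its one carbon-oxygen double bond.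

C1-C8 and C9-O7 lie on opposite edges of the ring. Breaking these two bonds divides the four ring atoms into two pairs: C1 with C9, and C8 with O7. C1-C9 rises to a double bond. O7-C8 rises to a double bond. The fragment containing C8 is `COC(OC)C(C)=[C:8]=[O:7]`, a substituted ketene in which C8 has double bonds to O7 and to the carbon bearing the methyl and dimethoxymethyl groups. The fragment containing C9 is `[CH2:1]=[C:9]=O`, the unsubstituted ketene, in which C9 has double bonds to its oxygen and to C1, now a methylene end.

Counted from the reactant at its lowest located minimum; in this class one molecule passes through the saddle point; all at B3LYP-D3(BJ)/def2-SVP, geometries and harmonic frequencies too, as an ideal gas at 298.15 K and 1 atm. Added here are the changes in zero-point energy and thermal enthalpy and the entropy term, which is minus the temperature times the change in entropy. In electronic energy 45.2 kcal/mol, in free energy 42.4 kcal/mol: this reaction's correction comes to -2.8 kcal/mol. One molecule keeps its translation and nearly all its rotation: the entropy term alone comes to -0.4 kcal/mol. Over 55 counted reactions of the class: a median of -3.2 kcal/mol, -3.7 kcal/mol to -2.8 kcal/mol for four in five; here it lies at the upper end of that range. Among these reactions a correction of -3.2 kcal/mol brought the electronic barrier to the one in free energy, within a margin of 0.5 kcal/mol, in at least four cases in five. Here: 45.2 kcal/mol less 3.2 kcal/mol leaves 42.0 kcal/mol, against 42.4 kcal/mol computed: 0.4 kcal/mol apart, inside the margin.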